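In the step `Fc1ccc([C:7]2=[C:5](C(F)(F)F)[C@H:6]3CC[C@@H:3]2[C:1]3=[O:2])cc1>>[O+:2]#[C-:1].Fc1ccc([C:7]2=[CH:3]CC[CH:6]=[C:5]2C(F)(F)F)cc1`, a para-fluorophenyl group stands on C7 and a trifluoromethyl group on C5, the two carbons of the ring double bond of the reactant. The fluorine lies para to C7 on the aryl ring. Next to these two carbons stand the bridgeheads: C3 is bonded to C7, C6 is bonded to C5, and each bridgehead carries one hydrogen. Two methylene groups link C3 and C6, and the carbonyl carbon C1, bonded to both bridgeheads, joins them as a single-atom bridge with O2 on it. The reactant `[O:2]=[C:1]1[C@H:3]2CC[C@@H:6]1[C:5](C(F)(F)F)=[C:7]2c1ccc(F)cc1` is a bridged bicyclic ketone: C3, C7, C5, C6 and the two methylene carbons make up a six-membered ring, and C1 closes two five-membered rings across it. The two bridgeheads differ as drawn: C3 stands next to the carbon with the aryl ring, and C6 stands next to the carbon with the trifluoromethyl group.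

The products are carbon monoxide, `[C-:1]#[O+:2]`, and the cyclohexadiene `Fc1ccc([C:7]2=[CH:3]CC[CH:6]=[C:5]2C(F)(F)F)cc1`. The single-atom bridge leaves as a whole: C3-C1 and C6-C1 break, and no bond forms. The six-membered ring stays intact, with both substituents still on C7 and C5 and the two methylene groups untouched. Inside that ring, C3-C7 and C5-C6 each rise to a double bond, and C7-C5 drops to a single bond. The four carbons C3, C7, C5 and C6 thus make up a conjugated diene, with the aryl ring and the trifluoromethyl group on its two inner carbons. The stereocentres C3 and C6 of the reactant become trigonal ring carbons, and the diene product has no stereocentre. How high is the barrier to this loss of carbon monoxide?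

Each number in a solvent rests on single points at the gas-phase geometries, in electronic energy at B3LYP-D3(BJ)/def2-SVP, and is set against the gas phase; the barrier is counted from the minimum at the reactant end of the path; up to 0.5 kcal/mol counts as about the same. For this step the calculation finds a barrier of 35.6 kcal/mol in the gas phase. For acetonitrile, the conductor-like model raises the barrier by 1.4 kcal/mol; SMD raises it by 2.6 kcal/mol. For toluene, the conductor-like model raises the barrier by 0.8 kcal/mol; SMD raises it by 2.1 kcal/mol. Of the two solvents in the conductor-like model, acetonitrile gives the higher barrier, by 0.6 kcal/mol. By charge is meant the IAO charge. The labelled atoms are the carbonyl atoms C1 and O2, the bridgehead carbons C3 and C6, and the ring alkene carbons C7 and C5; at them C3-C1 and C6-C1 break, C3-C7 and C5-C6 rise to double bonds, C7-C5 drops to a single bond and C1-O2 rises to a triple bond. At the transition state the labelled atoms bear 0.46 e less charge, signs aside, than at the reactant end of the path. Take 100 steps computed alike whose labelled atoms bear over 0.10 e less charge, signs aside, at the transition state: acetonitrile in the conductor-like model lowers the barrier in 31 of them, leaves it about the same in 36 and raises it in 33; this step is among the 33 with the higher barrier; in SMD acetonitrile raises this step's barrier.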